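Note to self: take the groups on and next to the reacting atoms straight off the drawing, `C[C:2](=[O:5])[C:10](C1CCCC1)=[C:1]=[O:8].C[CH:9]=[O:7]>>C[C:2]1=[C:10](C2CCCC2)[C:1](=[O:8])[O:7][C@@H:9](C)[O:5]1`. As drawn, from left to right, this step is a [4+2] cycloaddition of an alpha-oxoketene with a carbonyl compound to a 1,3-dioxin-4-one.

The ketene is `C[C:2](=[O:5])[C:10](C1CCCC1)=[C:1]=[O:8]`. C1 is the ketene carbon, with O8 double-bonded on one side and C10 double-bonded on the other. C10 carries a cyclopentyl ring and an acetyl group. That acetyl group is C2 with its methyl group and its carbonyl oxygen O5, so a carbonyl sits directly next to the ketene unit. The other molecule is acetaldehyde, `C[CH:9]=[O:7]`. Its carbonyl carbon C9 bears a methyl group and a hydrogen, and O7 is its carbonyl oxygen.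

Now the atoms that take part. The ketene supplies a chain of four: O5, C2, C10, C1. The aldehyde supplies two: C9 and O7. The pairing runs oxygen to carbon at both ends: the acetyl oxygen meets the aldehyde carbon, and the aldehyde oxygen meets the ketene carbon. O5-C9 forms, and C1-O7 forms. Inside the chain, O5-C2 drops to a single bond, C2-C10 rises to a double bond, and C10-C1 drops to a single bond. On the aldehyde side, C9-O7 drops to a single bond. Nothing breaks as drawn.

New in `C[C:2]1=[C:10](C2CCCC2)[C:1](=[O:8])[O:7][C@@H:9](C)[O:5]1` is a six-membered ring with the two new carbon-oxygen bonds and a ring double bond between C2 and C10. C2 keeps its methyl group, C10 keeps its cyclopentyl ring, and C1 is now a carbonyl carbon bonded to O7. C9 is now a stereocentre, bearing a hydrogen, a methyl group and two ring oxygens.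

Barriers from the separated molecules, in electronic energy, in the gas phase, on geometries optimised at B3LYP-D3(BJ)/def2-SVP. Between M06-2X/def2-TZVP and ωB97M-V/def2-TZVP this step's barrier moves by -2.1 kcal/mol: from 9.1 kcal/mol to 7.0 kcal/mol. Over 44 steps of the class, computed alike, that change has a median of -1.6 kcal/mol; its middle eight tenths run from -2.1 kcal/mol to -1.2 kcal/mol: this step lies at the lower edge of that span. For a next step of this class computed alike: add the class's median to the barrier at M06-2X/def2-TZVP and allow for 0.5 kcal/mol: in eight of ten or more of these steps the sum lay that near the barrier at ωB97M-V/def2-TZVP. This step's own sum, 7.5 kcal/mol, misses its barrier at ωB97M-V/def2-TZVP by 0.5 kcal/mol: within the allowance; without the median added the miss is 2.1 kcal/mol; this step is one of the 44 steps counted.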